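`COC(=O)[N-:8][N+:4](C)=[CH2:7].COB(OC)[C:3]#[CH:2]>>COB(OC)[C:3]1=[CH:2][N:8](C(=O)OC)[N:4](C)[CH2:7]1`

`COC(=O)[N-:8][N+:4](C)=[CH2:7].CC(C)[C:3]#[CH:2]>>COC(=O)[N:8]1[N:4](C)[CH2:7][C:3](C(C)C)=[CH:2]1`

Taken from left to right as drawn, each of the two reactions is a 1,3-dipolar cycloaddition of an azomethine imine to an alkyne.

The dimethoxyboryl member and the isopropyl member have one and the same azomethine imine on the left-hand side. It is an open chain of three atoms: C7 is a methylene end joined by a double bond to N4, which carries a methyl group and a formal positive charge, and N8 carries a formal negative charge and a methoxycarbonyl group. The second molecule on the left of each reaction is a terminal alkyne, with a triple bond between C3 and C2, and C2 bears a hydrogen. The right-hand side of each reaction holds one molecule, a five-membered ring running through C3, C2, N8, N4 and C7 and back to C3, with no formal charges. Two bonds are new on that side: C7-C3 and N8-C2. The C7-N4 double bond drops to a single bond, and the C3-C2 triple bond drops to a double bond. The one group that is changed stands on C3. In the dimethoxyboryl member, C3 is bonded to a boron atom bearing two methoxy groups; in the isopropyl member, it is bonded to the central carbon of an isopropyl group. On both sides the group sits directly on an atom whose bonds change. On the right-hand side, C3 is the ring atom between C2 and C7, and N8 and N4 lie further off.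

One definition serves both members: right-hand side less left-hand side, taken between the separate, relaxed molecules of the two sides; in the solvent model no structure is relaxed again: reactants and products stand as optimised in the gas phase; what is compared throughout is the electronic reaction energy at B3LYP-D3(BJ)/def2-SVP; two reaction energies within 1.0 kcal/mol of each other are too close to call; otherwise the more negative one is named as the lower.

For the reaction energy in the gas phase the calculation returns -62.9 kcal/mol for the dimethoxyboryl member and -67.9 kcal/mol for the isopropyl member; the isopropyl member's reaction energy is the lower of the two, by 5.0 kcal/mol.

The dimethoxyboryl member has a reaction energy of -56.8 kcal/mol in a conductor-like polarizable continuum model of acetonitrile, the isopropyl member one of -62.0 kcal/mol; the isopropyl member's reaction energy is the lower of the two, by 5.2 kcal/mol.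

Run the isopropyl member's reaction forwards and the dimethoxyboryl member's backwards, on paper: the energy of that exchange is the isopropyl member's reaction energy less the dimethoxyboryl member's.

As the medium changes, the dimethoxyboryl member's reaction energy shifts by +6.1 kcal/mol, the isopropyl member's by +5.9 kcal/mol; with its sign, the difference is -5.0 kcal/mol before and -5.2 kcal/mol after the change, 0.2 kcal/mol apart.

Within the class (263 counted pairs from 257 reactions), the median shift of a reaction energy is 5.7 kcal/mol in size, the median change of a difference 0.6 kcal/mol; eight in ten differences change by 1.3 kcal/mol or less; of 197 pairs with a lower member in the gas phase, that member is still the lower in the conductor-like model of acetonitrile in 179, the other one in none, and the call is too close in 18; this pair was itself counted for the class.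

In the case of one more pair from this class, take the difference as it stands in the gas phase and use that value in the conductor-like model of acetonitrile: eight pairs out of ten stay within 1.3 kcal/mol; the ranking is kept in 179 of 197 ranked pairs; for a single reaction energy the median shift is 5.7 kcal/mol: at least twice a difference's 0.6 kcal/mol; the 1.3 kcal/mol reflects how the differences scatter, not how accurate the continuum model is.

For this pair the rule is off by 0.2 kcal/mol, a miss within the 1.3 kcal/mol that covers eight pairs in ten; the isopropyl member stays the lower member, in the gas phase and in the conductor-like model of acetonitrile.

How often such an estimate holds was counted on some computed cases of the class; for further cases it may hold less often.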